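How high is the barrier of the step `C[CH2:1][C:2](=O)O.N/[CH:8]=[CH:9]\O>>C[CH2:1][CH:8](N)[CH:9](O)[C:2](=O)O`, and what does its transition state look like? On seeing the structures, the forecaster thought of one concerted insertion of the carbon-carbon double bond into C1-C2. In this step, partner A is `C[CH2:1][C:2](=O)O`, which bears C1 and C2, and partner B is `N/[CH:8]=[CH:9]\O`, which bears C8 and C9. The drawn structures show that C1-C8 and C2-C9 form while C1-C2 breaks. C8 bears the amino group, C9 bears the hydroxyl group, and C2 is the carboxyl carbon.

The forecaster pictured a four-centred transition state. It reasoned that C1-C2 was a strong, nonpolar bond. It argued that the four-centred arrangement would force poor overlap. It assumed that no zwitterionic or radical shortcut would be open. It concluded that the barrier would exceed that of any ordinary addition to a carbonyl group.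

The forecaster judged C9 to be the most nucleophilic carbon of partner B. It regarded C2 as the electrophilic carbon. The natural first contact should then be C9 reaching toward C2, and that contact should give the shortest new bond. The forecaster reasoned that breaking C1-C2 would be the costly part and would come late. It pictured C1 being pushed off toward C8 as a carbanion-like fragment. C1-C2 should therefore be stretched at the saddle point. The forecaster concluded that the strong bond would be largely broken and the two new bonds well developed, so that the transition state would lie late.

Now the calculation. The level is ωB97M-V/def2-TZVP//B3LYP-D3(BJ)/def2-SVP in the gas phase and the energies are given in electronic energy, unless something else is named; a barrier is counted from the complex of the two partners. For this step the calculation gives a barrier in electronic energy above the complex of the two partners at ωB97M-V/def2-TZVP//B3LYP-D3(BJ)/def2-SVP in the gas phase that comes to 62.4 kcal/mol. The blind forecast of 75.0 kcal/mol for the barrier in electronic energy above the complex of the two partners at ωB97M-V/def2-TZVP//B3LYP-D3(BJ)/def2-SVP in the gas phase lies 12.6 kcal/mol over the calculated value. The step as a whole comes with a reaction energy in electronic energy between the minima at the two ends of the path at ωB97M-V/def2-TZVP//B3LYP-D3(BJ)/def2-SVP in the gas phase that comes to -12.6 kcal/mol. A look at each partner in turn assigns an electronic distortion energy of partner A of 75.8 kcal/mol at B3LYP-D3(BJ)/def2-SVP in the gas phase. For the other molecule the figure is an electronic distortion energy of partner B of 29.4 kcal/mol at B3LYP-D3(BJ)/def2-SVP in the gas phase. Between the two stands an electronic interaction energy of -53.6 kcal/mol between the two distorted partners at the transition state at B3LYP-D3(BJ)/def2-SVP in the gas phase.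

Next comes the geometry of the changing bonds. For C2-C9 the optimised structures give a C2-C9 distance of 1.52 Å at the product end of the path and a C2-C9 distance of 1.54 Å at the transition state. The forecast of 2.05 Å for C2-C9 is 0.51 Å longer than the calculated value. For C1-C2 the path runs from a C1-C2 distance of 1.51 Å at the reactant end of the path to a C1-C2 distance of 1.95 Å at the transition state. The forecast of 2.15 Å for C1-C2 is 0.20 Å longer than the calculated value. The new bond C1-C8 shows a C1-C8 distance of 2.40 Å and a C1-C8 distance of 1.55 Å at the product end of the path.

The electronic side can now be read. The charges are IAO charges and the bond orders are of Wiberg's kind, in the IAO basis, at B3LYP-D3(BJ)/def2-SVP. In these terms the calculation has a bond order of 0.21 for C1-C8 at the transition state, a bond order of 0.87 for C2-C9 and a bond order of 0.53 for C1-C2. The carbon-carbon link of partner B, C9-C8, carries a bond order of 0.99 for C9-C8. Between the molecules, partner A has taken up 0.52 e of charge at the transition state. On the orbital side, the gap from the HOMO of partner A to the LUMO of partner B at B3LYP-D3(BJ)/def2-SVP, 8.8 eV, is larger than the gap from the HOMO of partner B to the LUMO of partner A at B3LYP-D3(BJ)/def2-SVP, 5.1 eV.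

What remains is the position of the saddle point along the path. Bond by bond, C1-C8 has covered 21% of the way to its product bond order at the transition state, and C2-C9 has covered 92% of the way to its product bond order. For the bond that is breaking, C1-C2 has covered 46% of the way to its product bond order. The three forming and breaking bonds have made 53% of their change in bond order on average. The blind forecast that the transition state would be late does not hold: the saddle point is central.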